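Which bonds change in `C/[N+:5]([CH2-:1])=[CH:9]\C#N.COC(=O)[CH:7]=[CH2:6]>>COC(=O)[C@H:7]1[CH2:1][N:5](C)[C@@H:9](C#N)[CH2:6]1`, and how high is the barrier of this step?

The bonds to be made are C9-C6 and C1-C7. No bond has to be broken outright. The step drawn here, read from left to right, is a 1,3-dipolar cycloaddition of an azomethine ylide to an alkene.

Let us take the two molecules in turn. The ylide is `[CH2-:1]/[N+:5](C)=[CH:9]/C#N`. Its three-atom core runs from C1 through N5 to C9. C1 is a methylene end with two hydrogens and the formal negative charge. N5 carries the formal positive charge and a methyl group, and it is doubly bonded to C9. C9 bears one hydrogen and the cyano group. The alkene is `[CH2:6]=[CH:7]C(=O)OC`, methyl acrylate. C6 is its unsubstituted end, a methylene carbon with two hydrogens, and it is doubly bonded to C7. C7 bears one hydrogen and the ester group, a methyl ester.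

Now pair the ends. C6, the methylene end of the alkene, meets C9, the carbon with the cyano group, and the new bond C9-C6 forms. C1, the methylene end of the ylide, meets C7, the carbon with the ester group, and the new bond C1-C7 forms. C6-C7 drops to a single bond.

The product `COC(=O)[C@@H:7]1[CH2:6][C@H:9](C#N)[N:5](C)[CH2:1]1` has one new five-membered ring, made up of C1, N5, C9, C6 and C7. N5 is neutral in it, with a methyl group and single bonds to C1 and C9. C9 and C7 each bear one hydrogen and are stereocentres as drawn. The cyano and ester groups stand on these two ring carbons, which flank C6.

Counted from the complex of the two partners: electronic energies, gas phase, geometries from B3LYP-D3(BJ)/def2-SVP throughout. At B3LYP-D3(BJ)/def2-SVP the saddle point lies 8.8 kcal/mol below the separated molecules and above the complex to which they first bind, 10.5 kcal/mol below them: the barriers here count from that complex. Keep basis-set superposition in mind: with a double-zeta basis, partners that sit close use each other's basis functions, so the complex and the saddle point both come out a few kcal/mol too low relative to the separated molecules. The barrier of this step: 1.7 kcal/mol at B3LYP-D3(BJ)/def2-SVP; 2.7 kcal/mol at B3LYP-D3(BJ)/def2-TZVP; the move, +1.0 kcal/mol. Eight of ten of the 308 steps of its class computed alike show a move between +0.8 kcal/mol and +1.9 kcal/mol, with a median of +1.4 kcal/mol: this step lies inside that span. Add the class's median to a barrier at B3LYP-D3(BJ)/def2-SVP: in eight of ten or more of these steps the sum lay within 0.6 kcal/mol of the barrier at B3LYP-D3(BJ)/def2-TZVP; on a next step of the class allow for as much. For this step the sum is 3.1 kcal/mol and the barrier at B3LYP-D3(BJ)/def2-TZVP 2.7 kcal/mol: 0.4 kcal/mol apart, within the allowance; taken as it is, the barrier at B3LYP-D3(BJ)/def2-SVP misses that at B3LYP-D3(BJ)/def2-TZVP by 1.0 kcal/mol; this step is one of the 308 steps counted.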